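Which bonds have to change in `FC(F)(F)[C:5]1=[CH:4][CH2:8]O[CH2:7]1>>FC(F)(F)[c:5]1[cH:4][cH:8]o[cH:7]1.[H][H]`, and what comes out of it?

H8-H7 has to form, while H8-C8 and C7-H7 have to break. As drawn, from left to right, this step is a loss of dihydrogen from a five-membered ring (a 1,4-elimination across the ring).

The left side holds one molecule, a dihydrofuran: a five-membered ring of four carbons and one oxygen, with a double bond between C5 and C4 and the trifluoromethyl group on C5. The right side holds two molecules: a furan that carries that group, and dihydrogen, made of H8 and H7. C8 and C7 are the two ring carbons bonded to the oxygen. C8 is also bonded to C4 and C7 to C5, and on the left each of them carries two hydrogens: H8 and a second hydrogen on C8, H7 and a second hydrogen on C7. In the furan as drawn, C8-C4 rises to a double bond, C5-C7 rises to a double bond, and C4-C5 drops to a single bond.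

By reaction energy is meant the difference between the separate, relaxed molecules of the two sides; the comparison is of electronic energies in the gas phase; both levels are run on one set of geometries, from B3LYP-D3(BJ)/def2-SVP. This step's reaction energy is 11.4 kcal/mol at B3LYP/def2-SVP and 12.8 kcal/mol at B3LYP-D3(BJ)/def2-SVP: the reaction energy shifts by +1.4 kcal/mol. Within the class, over 210 counted steps, the shift has a median of +1.7 kcal/mol, eight of ten from +1.4 kcal/mol to +2.1 kcal/mol; among those counted, this step lies at the lower end of that span. For a further step in this class, the reaction energy at B3LYP-D3(BJ)/def2-SVP is estimated as the one at B3LYP/def2-SVP plus 1.7 kcal/mol, with a margin of 0.4 kcal/mol, that span's farthest reach from its median; that margin is on the change of level alone. Applied to this step, the rule turns 11.4 kcal/mol into 13.1 kcal/mol (plus 1.7 kcal/mol); at B3LYP-D3(BJ)/def2-SVP the calculation gives 12.8 kcal/mol, 0.3 kcal/mol away, inside the margin.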